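`O=[N+]([O-])c1ccc([C:7]#[N+:8][CH-:5][C:9](C(F)(F)F)=[CH2:2])cc1`

C7-C2 is the one bond that has to be made in this step, and the drawing marks none that has to be broken outright: `O=[N+]([O-])c1ccc([C:7]#[N+:8][CH-:5][C:9](C(F)(F)F)=[CH2:2])cc1>>O=[N+]([O-])c1ccc([C:7]2=[N:8][CH:5]=[C:9](C(F)(F)F)[CH2:2]2)cc1`. On the left, C7 carries the nitro-substituted benzene ring and is drawn with a triple bond to N8. N8 bears the positive formal charge and is joined to C5, which bears the negative formal charge and one hydrogen. C5 is bonded to C9, and C9 holds the trifluoromethyl group and a double bond to the methylene end, C2. The atoms C7 and C2 stand at the two ends of this chain of five atoms.

The product `O=[N+]([O-])c1ccc([C:7]2=[N:8][CH:5]=[C:9](C(F)(F)F)[CH2:2]2)cc1` holds a five-membered ring. Read around the ring, the atoms run C7, N8, C5, C9, C2 and back to C7. In it, C5-C9 rises to a double bond and C9-C2 drops to a single bond, while C7-N8 is drawn double and the formal charges on N8 and C5 are gone. C2 becomes a ring methylene group between C9 and C7. The nitro group and the trifluoromethyl group stand on both sides as drawn.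

As drawn, from left to right, this step is a 1,5-electrocyclisation of a C-vinyl nitrile ylide.

Two things stay open at this stage: the height of the path and the place of its highest point. The discussion below stays with this one computed path. For what comes next, unless something else is named, an energy here is an electronic energy at B3LYP-D3(BJ)/def2-SVP in the gas phase and a barrier is counted from the minimum at the reactant end of the path. The bond orders are of Wiberg's kind, in the IAO basis. The path runs in one stage.

In the calculation, with C7 and C2 as the atoms to look at, 25% into the stretch of the path in which the bonds change, the electronic energy at B3LYP-D3(BJ)/def2-SVP in the gas phase stands at 11.6 kcal/mol above the minimum at the reactant end of the path; C7-C2 is 2.56 Å long (bond order 0.24). Where does the transition state lie? 33% of the stretch of the path in which the bonds change lies before the transition state. How high does the path go? The climb comes out as a 12.1 kcal/mol barrier in electronic energy above the minimum at the reactant end of the path at B3LYP-D3(BJ)/def2-SVP in the gas phase. Beside it stands an 8.3 kcal/mol barrier in electronic energy above the minimum at the reactant end of the path at ωB97M-V/def2-TZVP//B3LYP-D3(BJ)/def2-SVP in the gas phase. How far has the forming bond come at the transition state? At the transition state the forming bond stands at 25% of its change in bond order; under 40% counts as early and over 60% as late, so it is early; the per cent of the stretch measures something else, the place on the way.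

At what place in the stretch does C7-C2 pass the middle of its change? C7-C2 is half changed at 50% of the stretch of the path in which the bonds change. The same two atoms, C7 and C2, come next in the computed path: 51% into the stretch of the path in which the bonds change, the electronic energy at B3LYP-D3(BJ)/def2-SVP in the gas phase stands at 8.6 kcal/mol above the minimum at the reactant end of the path; C7-C2 is 2.25 Å long (bond order 0.55). The path goes on beyond the point at 51% of that stretch: the energy there is still 53.3 kcal/mol above the minimum at the product end of the path. The calculation gives a reaction energy of -44.7 kcal/mol in electronic energy between the minima at the two ends of the path at B3LYP-D3(BJ)/def2-SVP in the gas phase. With the geometries unchanged, a better level, ωB97M-V/def2-TZVP, gives this step a reaction energy of -54.6 kcal/mol.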